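Bonds to make and break across `C[S:2][O:5][CH2:1][C:7]#[C:6]c1ccccn1>>C[S@@:2](=[O:5])[C:6](c1ccccn1)=[C:7]=[CH2:1]`: C6-S2 forms and C1-O5 breaks. As drawn, from left to right, this step is a [2,3]-sigmatropic rearrangement of a propargylic sulfenate to an allenyl sulfoxide.

Reading the reactant along its chain: S2 carries a methyl group and has a single bond to O5. O5 is tied to the methylene carbon C1, C1 is bonded to C7, and C7 is joined to C6 by a triple bond. C6 carries a pyridine ring, attached through the ring carbon next to the nitrogen. At the saddle point the reacting atoms S2, O5, C1, C7 and C6 form a ring of five atoms. In the product, C6-C7 drops to a double bond, C7-C1 rises to a double bond and O5-S2 rises to a double bond. C1 is now the terminal methylene of an allene with C7 as its middle carbon, and C6 bears the pyridine ring and S2. S2 is a sulfoxide sulfur bearing the methyl group, O5 and C6, drawn with one defined configuration.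

Gas phase, electronic energies, barriers from the reactant at its lowest located minimum; the geometries come from B3LYP-D3(BJ)/def2-SVP. From B3LYP-D3(BJ)/def2-SVP to ωB97M-V/def2-TZVP this step's barrier goes from 16.5 kcal/mol to 13.4 kcal/mol: by -3.1 kcal/mol. Computed alike, 138 steps of its class show a median move of +1.5 kcal/mol; eight of ten of those steps lie between -0.5 kcal/mol and +4.0 kcal/mol: this step lies under the lower end of that span. A median move of +1.5 kcal/mol is less than the scatter around it: the allowance counts for more than the median; for a next step of this class computed alike, add the class's median to its barrier at B3LYP-D3(BJ)/def2-SVP and allow 2.5 kcal/mol either way for the barrier at ωB97M-V/def2-TZVP: eight of ten or more of the steps counted came within the allowance. If nothing is added, this step's barrier at B3LYP-D3(BJ)/def2-SVP is 3.1 kcal/mol off the one at ωB97M-V/def2-TZVP; adding the median gives 18.0 kcal/mol and leaves 4.6 kcal/mol: outside the allowance; here the barrier at B3LYP-D3(BJ)/def2-SVP taken as it is lies nearer than the sum. This step does not belong to the 138 steps counted.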